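The bonds to be made and broken go by the atom labels in this drawing: `N/[C:8](C[C:2](=O)[OH:1])=[CH:3]\O>>N[C@:8]1([CH:3](O)[OH:1])C[C:2]1=O`. The steps classed with this one are steps that start from one molecule, taken from a public data set and computed anew; they share one pattern of bonds with it: a carbon-carbon bond forms, a carbon-oxygen bond forms, a carbon-oxygen bond breaks and a carbon-carbon double bond becomes a single bond. In the steps of one class the same bonds change and the same ones share an atom; the members have at most 10 non-hydrogen atoms.

The starting molecule, `N/[C:8](=[CH:3]\O)C[C:2](=O)[OH:1]`, is an open chain of four carbons. At one end stands a carboxylic acid, with C2 as its carbonyl carbon and O1 as the oxygen of its hydroxyl group. At the other end stands an enol: C3 is double-bonded to C8 and carries a hydrogen and a hydroxyl group. C8 also carries an amino group and the methylene carbon that links it to C2. C2-C8 forms, joining the acid carbon to the enol carbon that bears the amino group. C2-O1 breaks, and O1 parts from the acid carbon with its hydrogen. C3-O1 forms, which hands that oxygen to the other enol carbon. C8-C3 drops to a single bond. At the saddle point C2, C8, C3 and O1 form a ring of four atoms. The product, `N[C@:8]1([CH:3](O)[OH:1])C[C:2]1=O`, is a cyclopropanone: C2, C8 and the methylene carbon make up a new ring of three atoms, with C2 as its ketone carbon. C8 now bears the amino group and C3, and C3 bears a hydrogen and two hydroxyl groups, one of them O1.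

The two barriers told here count from the minimum at the reactant end of the path; in this class one molecule passes through the saddle point; all at B3LYP-D3(BJ)/def2-SVP in the gas phase, the geometries and harmonic frequencies too. To the electronic barrier is added the change in zero-point energy, the energy that a molecule's vibrations keep even at absolute zero. -2.1 kcal/mol: that is the correction of this step, whose barrier is 86.4 kcal/mol in electronic energy and 84.3 kcal/mol with zero-point energy. Over 120 counted steps of the class: a median correction of -2.5 kcal/mol, -3.4 kcal/mol to -1.7 kcal/mol for four in five; this step's correction lies inside that range. A margin of 0.9 kcal/mol around the electronic barrier less 2.5 kcal/mol took in at least four in five of these steps: keep it for a further step. Tried on this step: 86.4 kcal/mol with 2.5 kcal/mol taken off comes to 83.9 kcal/mol; the calculation gives 84.3 kcal/mol: 0.4 kcal/mol off, inside the margin.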